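Which bonds have to be made and broken in `CC(=O)c1cccc[c:5]1[O:6]/[C:8](C)=[N:1]/C>>CC(=O)c1cccc[c:5]1[N:1](C)[C:8](C)=[O:6]`? C5-N1 has to form and C5-O6 has to break. As drawn, from left to right, this step is a Chapman rearrangement.

What is the reactant? It is an aryl imidate built on a benzene ring with two neighbouring substituents. C5 carries O6, and the ring carbon next to C5 carries an acetyl group. O6 links the ring to C8, which holds a methyl group and a double bond to N1. N1 bears a second methyl group.

What is the product? It is an amide. N1 has three carbon partners: C5, C8 and its methyl group. O6 is the carbonyl oxygen on C8, and C8 also keeps its own methyl group.

Does either side carry a charge? Neither molecule has a formal charge, and both have the same atoms, so the step is an isomerisation.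

What happens between O6, C8 and N1? O6-C8 rises to a double bond, and C8-N1 drops to a single bond.

No structure was relaxed in a solvent model: each such model acts on the gas-phase geometries as they are; each barrier stands above the reactant at its lowest located minimum; all barriers rest on electronic energies from B3LYP-D3(BJ)/def2-SVP. In the gas phase this step's barrier is 32.3 kcal/mol; in a conductor-like polarizable continuum model of acetonitrile it is 31.6 kcal/mol, a shift of -0.7 kcal/mol with the change of medium. Among the steps counted for the class, 151 in all, the shifts centre on a median of -2.1 kcal/mol, with eight of ten inside -3.5 kcal/mol to -1.1 kcal/mol; this step belongs to those counted and lies above that span. When a further step of the class is taken up, take 2.1 kcal/mol off the value in the gas phase, and the result estimates that step's barrier in the conductor-like model of acetonitrile, plus or minus 1.4 kcal/mol, the span's greatest distance from the median; the margin tells how well the one medium's barrier can stand in for the other's, nothing on the continuum model's accuracy; with 1.4 kcal/mol of margin on 2.1 kcal/mol, eight cases of ten share the sign of the shift, while its size runs from -3.5 kcal/mol to -1.1 kcal/mol. Carried out on this step, the rule gives 32.3 kcal/mol less 2.1 kcal/mol, that is 30.2 kcal/mol; the calculation in the conductor-like model of acetonitrile gives 31.6 kcal/mol; the two lie 1.4 kcal/mol apart, inside the margin; without the 2.1 kcal/mol of the rule the gap is 0.7 kcal/mol, the smaller of the two: here the 2.1 kcal/mol takes the estimate further off; a step past the span's end nearer the median may still be inside the margin, which goes by the longer side.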